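Let us start with what the forecaster has in front of it: the structures, the bonds that change, the level and the medium, and no number from the calculation. We write the same drawing on our board: `CS(=O)(=O)[C:2]([CH:9]=[CH2:4])=[CH2:3].FC[CH:7]=[O:1]>>CS(=O)(=O)[C:2]1=[CH:9][CH2:4][C@H:7](CF)[O:1][CH2:3]1`. As drawn, from left to right, this step is a hetero-Diels-Alder reaction of a diene with a heterodienophile. Partner A is `[CH2:4]=[CH:9][C:2](=[CH2:3])S(C)(=O)=O`, which bears C2, C3, C4 and C9, and partner B is `[O:1]=[CH:7]CF`, which bears O1 and C7.

Let us read the drawing slowly. The methylsulfonyl group stands on C2, and C3 and C4 are the two methylene ends of the diene. C7 is the carbonyl carbon of the aldehyde, O1 is its oxygen, and the fluoromethyl group stands on C7. Two bonds form, C4-C7 and C3-O1. C9-C2 rises to a double bond, while C4-C9, C2-C3 and C7-O1 each drop to a single bond. The product ring holds six atoms: C2, C9, C4, C7, O1 and C3.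

The forecaster reasoned that the sulfone would lower the frontier orbitals of the diene and leave it electron-poor. It thought the aldehyde with its fluoromethyl group electron-poor as well. The forecaster concluded that the match should be poor on both sides. It reasoned that this should push the barrier up, with the carbonyl still a reasonably good electrophile. The forecaster pictured C4-C7 as the shorter forming bond, joining a nucleophilic diene end to an electrophilic carbon. It expected C3-O1 to stay the longer one, with C3 next to the sulfone-bearing C2 and oxygen a poorer partner for the closure. The forecaster judged that a moderately exothermic step should place the transition state in the middle of the path.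

Now we pick up the pen for the calculation. It follows the endo path, and its saddle point has a single imaginary frequency of 513i cm-1. The path runs in one stage.

Take the new carbon-carbon bond. The path ends with C4-C7 at 1.53 Å at the product end of the path, and the saddle point has C4-C7 at 2.09 Å at the transition state. The forecast of 2.10 Å for C4-C7 turned out 0.01 Å too long, which counts as a hit.

We move across the ring to the new carbon-oxygen bond. The path ends with C3-O1 at 1.41 Å at the product end of the path, and the saddle point has C3-O1 at 1.95 Å at the transition state. The forecast of 2.50 Å for C3-O1 turned out 0.55 Å too long.

How far have the bonds come? By bond order is meant the Wiberg bond order in the IAO basis, by charge the IAO charge, at B3LYP-D3(BJ)/def2-SVP. The saddle point has a C4-C7 bond order of 0.42 at the transition state and a C3-O1 bond order of 0.40. Inside partner A we find a C9-C2 bond order of 1.37, a C4-C9 bond order of 1.44 and a C2-C3 bond order of 1.43. Inside partner B we find a C7-O1 bond order of 1.44. C4-C7 has made 43% of its change in bond order, and C3-O1 has made 41% of its change in bond order. At the transition state, C4-C7 and C3-O1 are about equally far along. Along the path C4-C7 and C3-O1 change together, and the optimised structure has a synchronicity of 0.99 at the transition state. On average the two forming bonds stand at 42% of their change in bond order at the transition state.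

Now the place of the saddle point on the path. The blind forecast that the transition state would be central holds: the transition state is central.

What about the charge between the two molecules? Partner A has given up 0.13 e of charge at the transition state, and partner B has taken up 0.13 e of charge at the transition state.

That leaves the energies. The level is B3LYP-D3(BJ)/def2-TZVP//B3LYP-D3(BJ)/def2-SVP in the gas phase, the energies are given in electronic energy with zero-point energy and a barrier is counted from the separated molecules, unless something else is named. For the whole step we write down a reaction energy that comes to -19.8 kcal/mol between the separate, relaxed molecules of the two sides, in electronic energy with zero-point energy at B3LYP-D3(BJ)/def2-TZVP//B3LYP-D3(BJ)/def2-SVP in the gas phase. Next we pull the saddle point apart into its two molecules. The electronic distortion energy of partner B at B3LYP-D3(BJ)/def2-SVP in the gas phase, 11.6 kcal/mol, is smaller than that of partner A, 24.8 kcal/mol. Against that cost stands an electronic interaction energy of -24.4 kcal/mol between the two distorted partners at the transition state at B3LYP-D3(BJ)/def2-SVP in the gas phase. The first figure for the climb is a barrier of 12.1 kcal/mol above the separated molecules, in electronic energy at B3LYP-D3(BJ)/def2-SVP in the gas phase. The figure we carry on the board is a barrier of 20.1 kcal/mol above the separated molecules, in electronic energy with zero-point energy at B3LYP-D3(BJ)/def2-TZVP//B3LYP-D3(BJ)/def2-SVP in the gas phase. The blind forecast of 22.0 kcal/mol for the barrier in electronic energy with zero-point energy above the separated molecules at B3LYP-D3(BJ)/def2-TZVP//B3LYP-D3(BJ)/def2-SVP in the gas phase turned out 1.9 kcal/mol too high, which counts as a hit. For steps of this kind the more reliable ωB97M-V/def2-TZVP puts the reaction energy about 8 kcal/mol lower than B3LYP-D3(BJ)/def2-TZVP does, which would make it about -28 kcal/mol with zero-point energy for this step.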